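Exam question: for the reaction `C1CC[S:2]CC1.[CH3:1][Br:9]>>C1CC[S+:2]([CH3:1])CC1.[Br-:9]`, how high is the barrier of the step and where on the path does its transition state lie?

The answer begins with the bonds that have to change: S2-C1 forms and C1-Br9 breaks. One new bond and one broken bond are all that the drawn equation asks for. The step drawn here, read from left to right, is a bimolecular alkylation of a sulfide by an alkyl halide to a sulfonium salt.

The sulfide `C1CC[S:2]CC1` is a six-membered ring of five carbons and one sulfur. Its sulfur atom, S2, is bonded to two ring carbons on the left of the arrow. The alkyl halide `[CH3:1][Br:9]` holds one carbon, C1, with its three hydrogens, bonded to Br9. On the right of the arrow, in `[CH3:1][S+:2]1CCCCC1`, S2 carries three carbons, the two of the ring and C1, and it bears a formal positive charge. The ring stays as drawn: all six of its atoms are still there and still joined in the same order. Br9 stands alone on that side as `[Br-]`, with a formal negative charge, and C1 keeps its three hydrogens. So the whole exchange happens at C1, the one carbon that changes its partner.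

The numbers along the path need a common footing. The level is B3LYP-D3(BJ)/ma-def2-SVP (with p functions on hydrogen) in a conductor-like polarizable continuum model of acetonitrile and the energies are given in electronic energy, unless something else is named; a barrier is counted from the complex of the two partners; the geometries were optimised in that medium too. Bond orders are Wiberg bond orders in the IAO basis.

The path runs in one stage. The atoms to watch are S2, C1 and Br9: at 27% of the stretch of the path in which the bonds change the electronic energy at B3LYP-D3(BJ)/ma-def2-SVP (with p functions on hydrogen) in a conductor-like polarizable continuum model of acetonitrile is 9.8 kcal/mol above the complex of the two partners, with S2-C1 at 2.66 Å (bond order 0.20), C1-Br9 at 2.27 Å (0.73).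

Where does the transition state lie? The transition state lies at 46% of the stretch of the path in which the bonds change.

How high does the path stand there? For the step the calculation finds a 12.4 kcal/mol barrier in electronic energy above the complex of the two partners at B3LYP-D3(BJ)/ma-def2-SVP (with p functions on hydrogen) in a conductor-like polarizable continuum model of acetonitrile. Beside it stands an 18.4 kcal/mol barrier in electronic energy above the complex of the two partners at ωB97M-V/def2-TZVP//B3LYP-D3(BJ)/ma-def2-SVP (with p functions on hydrogen) in a conductor-like polarizable continuum model of acetonitrile.

How far have the two changing bonds come in bond order at the transition state, and does that make it early, central or late? The two forming and breaking bonds have made 45% of their change in bond order at the transition state, on average: by that measure (under 40% early, over 60% late) it is central; where it lies on the way, in per cent of the stretch, is another measure.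

Beyond the transition state, S2 and Br9 are the atoms to look at, each with its bond to C1: at 98% of the stretch of the path in which the bonds change the electronic energy at B3LYP-D3(BJ)/ma-def2-SVP (with p functions on hydrogen) in a conductor-like polarizable continuum model of acetonitrile is 5.5 kcal/mol below the complex of the two partners, with S2-C1 at 1.92 Å (bond order 0.92), C1-Br9 at 2.94 Å (0.06). At 98% of that stretch the path is not yet at its end: the energy there lies 7.7 kcal/mol above the minimum at the product end of the path. The step has a reaction energy in electronic energy between the minima at the two ends of the path at B3LYP-D3(BJ)/ma-def2-SVP (with p functions on hydrogen) in a conductor-like polarizable continuum model of acetonitrile that comes to -13.2 kcal/mol.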